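The forecaster in this case could see the structures, the bonds that change, the level and the medium; it could see no number of the calculation, neither an energy nor a length. The step as drawn is `C[CH:7]=[N+:6]=[N-:1].CC(=O)OC[C:4]1=[CH:3]CCC1>>CC(=O)OC[C@:4]12CCC[C@H:3]1[N:1]=[N:6][C@H:7]2C`. The step drawn here, read from left to right, is a 1,3-dipolar cycloaddition of a diazo compound to an alkene. Partner A is `C[CH:7]=[N+:6]=[N-:1]`, which bears N1, N6 and C7, and partner B is `CC(=O)OC[C:4]1=[CH:3]CCC1`, which bears C3 and C4.

The drawing settles several matters. In partner A, C7 carries a methyl group and one hydrogen, and it stands at the end of the chain C7, N6, N1. That partner is drawn with a formal positive charge on N6 and a formal negative charge on N1, and the product is drawn with neither. In partner B, the double bond joins C4 and C3 inside a five-membered ring. C4 carries the acetoxymethyl group, while C3 carries one hydrogen. Two bonds form, C7-C4 and N1-C3, and no bond is drawn as breaking. C7-N6 drops to a single bond, and C4-C3 drops to a single bond. A new five-membered ring closes from C7, N6, N1, C3 and C4, and in the product C4 has four carbon neighbours.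

The forecaster pictured both forming bonds still long at the transition state. It reasoned that sending C7 to C4 would cost extra, since C4 would become the quaternary centre. It argued that alkyl substitution would raise the donor character of the alkene and would strengthen its interaction with the nitrogen end of the dipole. The forecaster concluded that C7-C4 should be only a little shorter than N1-C3. It judged that two such balanced contacts would mark a central transition state. For the barrier, the forecaster reasoned that a parent diazo compound adding to a simple alkene would set the baseline. It expected the methyl group on C7 to push the barrier above that baseline. It expected the attack of carbon at the fully substituted C4 to push harder still.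

For the calculation, here the level is B3LYP-D3(BJ)/def2-TZVP//B3LYP-D3(BJ)/def2-SVP in the gas phase, energies are told in electronic energy and a barrier is measured from the complex of the two partners, save where something else is named. The step as a whole comes with a -25.5 kcal/mol reaction energy at B3LYP-D3(BJ)/def2-TZVP//B3LYP-D3(BJ)/def2-SVP in the gas phase, in electronic energy, between the minima at the two ends of the path. Reaching the saddle point costs each partner a distortion, and the electronic distortion energy of partner A at B3LYP-D3(BJ)/def2-SVP in the gas phase, 18.3 kcal/mol, is larger than that of partner B, 10.5 kcal/mol. Against this cost stands an electronic interaction energy of -19.6 kcal/mol between the two distorted partners at the transition state at B3LYP-D3(BJ)/def2-SVP in the gas phase. One measure of the height of the saddle point is a barrier of 9.1 kcal/mol at B3LYP-D3(BJ)/def2-SVP in the gas phase, in electronic energy, above the separated molecules. The other is a barrier of 18.9 kcal/mol at B3LYP-D3(BJ)/def2-TZVP//B3LYP-D3(BJ)/def2-SVP in the gas phase, in electronic energy, above the complex of the two partners. The blind forecast of 22.0 kcal/mol for the barrier in electronic energy above the complex of the two partners at B3LYP-D3(BJ)/def2-TZVP//B3LYP-D3(BJ)/def2-SVP in the gas phase lies 3.1 kcal/mol over the calculated value.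

The geometry of the saddle point comes next. The optimised structure has C7-C4 measuring 2.31 Å at the transition state. The forecast of 2.30 Å for C7-C4 is 0.01 Å shorter than the calculated value and counts as a hit. On the nitrogen side the same structure has N1-C3 measuring 2.24 Å. The forecast of 2.42 Å for N1-C3 is 0.18 Å longer than the calculated value. The guess that C7-C4 would be a little shorter than N1-C3 does not hold: at the saddle point it is the longer of the two. The path ends at C7-C4 measuring 1.56 Å at the product end of the path and N1-C3 measuring 1.48 Å.

There remains the question of how far the bonding has come. The bond orders are of Wiberg's kind, in the IAO basis, at B3LYP-D3(BJ)/def2-SVP. The saddle point carries C7-C4 with a bond order of 0.32 at the transition state and N1-C3 with a bond order of 0.30. Within the partners the same point has C7-N6 with a bond order of 1.29, C4-C3 with a bond order of 1.51 and N6-N1 with a bond order of 2.26. The path runs in one stage, and along the path C7-C4 and N1-C3 change together. As for progress, C7-C4 has covered 33% of the way to its product bond order at the transition state, and N1-C3 has covered 31% of the way to its product bond order. On average the two forming bonds stand at 32% of their change in bond order. The blind forecast that the transition state would be central does not hold: the saddle point is early. With the geometries unchanged, a better level, ωB97M-V/def2-TZVP, gives this step a barrier of 19.5 kcal/mol above the complex of the two partners and a reaction energy of -36.8 kcal/mol.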